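`F[C:6]([CH:3]=[C:1]=[O:5])=[O:7].[CH2:8]=[O:10]>>F[C:6]1=[CH:3][C:1](=[O:5])[O:10][CH2:8][O:7]1`

`F[C:6]([CH:3]=[C:1]=[O:5])=[O:7].C[CH:8]=[O:10]>>C[C@H:8]1[O:7][C:6](F)=[CH:3][C:1](=[O:5])[O:10]1`

The two reactions shown share their class: either one, taken from left to right as drawn, is a [4+2] cycloaddition of an alpha-oxoketene with a carbonyl compound to a 1,3-dioxin-4-one.

Same in both reactions: the left-hand side holds the alpha-oxoketene, with fluorine on C6, O7 double-bonded to C6 and the chain C6, C3, C1 ending in O5, plus a carbonyl compound with its double bond between C8 and O10. The right-hand side holds one molecule, a six-membered ring of C6, C3, C1, O10, C8 and O7. Two bonds form: O7-C8 and C1-O10. No bond is gone entirely. O7-C6, C3-C1 and C8-O10 each drop to a single bond, and C6-C3 rises to a double bond. The hydrogen member has formaldehyde as its carbonyl compound, the methyl member acetaldehyde. The one group changed is the group on C8: hydrogen in the hydrogen member, methyl in the methyl member. On both sides it sits directly on C8, an atom whose bonds change.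

The same structures, those optimised in the gas phase, are used in both media; two reaction energies within 1.0 kcal/mol of each other are too close to call; otherwise the more negative one is named as the lower; both reaction energies are defined alike: the difference between the separate, relaxed molecules of the two sides, with the left-hand side subtracted; the four reaction energies are electronic energies, computed at B3LYP-D3(BJ)/def2-SVP.

The hydrogen member has a reaction energy of -23.0 kcal/mol in the gas phase, the methyl member one of -21.1 kcal/mol: the hydrogen member is lower in reaction energy by 1.9 kcal/mol.

In a conductor-like polarizable continuum model of toluene, -22.5 kcal/mol is computed as the reaction energy of the hydrogen member, -20.0 kcal/mol as that of the methyl member; the hydrogen member's reaction energy is the lower of the two, by 2.5 kcal/mol.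

The difference, the methyl member's reaction energy less the hydrogen member's, is itself a reaction energy: that of a formal exchange, the methyl member's reaction run forwards and the hydrogen member's run backwards.

From the gas phase to the conductor-like model of toluene, +0.5 kcal/mol is the shift of the hydrogen member's reaction energy and +1.1 kcal/mol that of the methyl member's; with its sign, the difference is +1.9 kcal/mol before and +2.5 kcal/mol after the change, 0.6 kcal/mol apart.

For this class the count runs over 824 pairs, which draw on 468 reactions: signs aside, the median is 0.9 kcal/mol for a reaction energy's shift and 0.3 kcal/mol for a difference's change, and 0.6 kcal/mol bounds the change in eight pairs out of ten; ranking is possible in the gas phase for 551 pairs: in the conductor-like model of toluene the ranking comes out the same in 524, opposite in none, too close to call in 27; this pair was itself counted.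

If the pair is a new one of this class, the difference in the gas phase serves as the estimate in the conductor-like model of toluene, to within 0.6 kcal/mol eight times out of ten; of the 551 ranked pairs the ranking survives in 524; single reaction energies are shifted at least twice as much, 0.9 kcal/mol against 0.3 kcal/mol in the median; the accuracy of the continuum model is not what these counts test.

For this pair the rule is off by 0.6 kcal/mol, a miss within the 0.6 kcal/mol that covers eight pairs in ten; and the hydrogen member keeps the lower reaction energy from the gas phase to the conductor-like model of toluene.

How often such an estimate holds was counted on some computed cases of the class; for further cases it may hold less often.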